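Start with what hangs on the reacting atoms in `CC(=O)[C:1]#[N+:9][S-:7].C[C:4](C)=[CH:5]CC#N>>CC(=O)[C:1]1=[N:9][S:7][C@H:5](CC#N)[C:4]1(C)C`: an acetyl group sits on C1, two methyl groups sit on C4, and C5 carries one hydrogen and a cyanomethyl group. The acetyl-bearing molecule is a nitrile sulfide: C1 is triple-bonded to N9, N9 has the formal positive charge, and S7, bonded to N9, has the formal negative one. The other molecule is an alkene whose double bond joins C4 to C5, with a cyano group at the end of the side chain on C5. Two bonds form: C1-C4 joins the acetyl-bearing carbon to the alkene carbon with the two methyl groups, and S7-C5 joins sulfur to the alkene carbon with the hydrogen. C1-N9 drops to a double bond, and C4-C5 drops to a single bond. New in the product is a five-membered ring of C1, N9, S7, C5 and C4; C4 is now a quaternary carbon, C5 is a stereocentre bound to sulfur, and neither N9 nor S7 bears a formal charge.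

This reaction's class has a card (a summary in numbers, counted over reactions of one class), which rests on 41 reactions of our own computing; each is, as drawn, a 1,3-dipolar cycloaddition of a nitrile sulfide to an alkene; these reactions all pair a nitrile sulfide with a trisubstituted alkene; their size: 13 to 18 non-hydrogen atoms in all. Electronic energies throughout, at ωB97M-V/def2-TZVP//B3LYP-D3(BJ)/def2-SVP in the gas phase; barriers are measured from the separated molecules. With 9.8 kcal/mol as their median, eight of ten of the card's barriers fall between 6.9 kcal/mol and 12.0 kcal/mol. The card's test on itself: each member is left out in turn and given the median of the others; the mean absolute error is 1.8 kcal/mol, and 49% of the estimates lie within two kcal/mol. The other members' median gives this reaction 9.8 kcal/mol. This reaction's barrier from the calculation itself is 8.0 kcal/mol. Of the card's barriers eight in ten fill a range, and this one lies inside it. By 1.8 kcal/mol the estimate is too high: a miss about as large as the card's mean error, 1.8 kcal/mol. At the saddle point, for C1-C4 the card's middle eight tenths run from 2.19 Å to 2.26 Å, the card's estimate is 2.21 Å, the calculated length 2.21 Å; for S7-C5 the card's middle eight tenths run from 2.79 Å to 3.00 Å, the card's estimate is 2.87 Å, the calculated length 2.76 Å.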